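I start at the reactant end of the path. The reaction as drawn is `C/[C-:6]=C(\N)[N+:4](C)(N)[CH3:1]>>C[C:6](=C(N)[N:4](C)N)[CH3:1]`. On the left I read the reactant from its charged atoms. N4 carries a formal positive charge. It holds four groups: the methyl carbon C1, a second methyl group, an amino group and a carbon of the double bond. C6 carries a formal negative charge. It is the other carbon of that double bond, and it holds one methyl group. The carbon between N4 and C6 bears a second amino group.

Now the right side. C6 holds two methyl groups, and one of them is C1. N4 holds three groups and shows no charge. C6 shows no charge either. The double bond stands between the same two carbons on both sides.

I write down what must change. Two bonds are involved. C1-C6 forms. C1-N4 breaks. C1 goes from N4 to C6, and one carbon stands between those two atoms.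

That gives me my questions. How high is the barrier for this shift? Where on the path does the transition state lie? Does the path pass through an intermediate? Do the two bonds change together, or one after the other? I leave all of them open and walk the path.

I fix my terms now. Energies are given in electronic energy at B3LYP-D3(BJ)/def2-SVP in the gas phase, unless something else is named, and a barrier is counted from the minimum at the reactant end of the path. By bond order is meant the Wiberg bond order in the IAO basis, by charge the IAO charge.

From here on I watch one atom, C1, and its two partners, C6 and N4. I read two distances and two bond orders. I stop once on the climb, and at 27% of the stretch of the path in which the bonds change the electronic energy at B3LYP-D3(BJ)/def2-SVP in the gas phase is 36.4 kcal/mol above the minimum at the reactant end of the path, with C1-C6 at 2.42 Å (bond order 0.22), C1-N4 at 1.84 Å (0.68).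

Now the top of the climb. Where does it lie on the stretch? The transition state comes at 41% of the stretch of the path in which the bonds change. What kind of position is that? Judged by how far the bond changes have come, the transition state is central. How high is it? The calculation gives a barrier of 40.7 kcal/mol in electronic energy above the minimum at the reactant end of the path at B3LYP-D3(BJ)/def2-SVP in the gas phase, and beside it stands a barrier of 45.4 kcal/mol in electronic energy above the minimum at the reactant end of the path at ωB97M-V/def2-TZVP//B3LYP-D3(BJ)/def2-SVP in the gas phase.

Now the question of an intermediate. The path runs in one stage.

That leaves the two bonds, taken one at a time. C1-C6 is half changed at 47% of the stretch of the path in which the bonds change, and C1-N4 is half changed at 39% of that stretch.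

I go past the top and look again at C1 and its two partners. I want the same two distances and the same two bond orders. At 73% of the stretch of the path in which the bonds change the electronic energy at B3LYP-D3(BJ)/def2-SVP in the gas phase is 22.1 kcal/mol above the minimum at the reactant end of the path, with C1-C6 at 2.13 Å (bond order 0.83), C1-N4 at 2.25 Å (0.10). The point at 73% of that stretch is not the path's end: its energy stands 87.1 kcal/mol above the minimum at the product end of the path. The step carries a -65.0 kcal/mol reaction energy in electronic energy between the minima at the two ends of the path at B3LYP-D3(BJ)/def2-SVP in the gas phase.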